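`[CuH:5]<-1<-2(<-[P:2](C)(C)CC[P]1(C)C)<-[CH:4](=[CH2:1]2)Cn1/c(=C\c2cc(OC)ccc2)c([nH]/c(=C\CCCC)c1=O)=O`

The organic partner is a diketopiperazine with an allyl group on one ring nitrogen, and that allyl group sits side-on on Cu5 through its alkene carbons, C4 and C1. You asked what happens to this alkene, and here is the step, from an alkene complex of copper hydride to an alkyl copper complex: `[CuH:5]<-1<-2(<-[P:2](C)(C)CC[P]1(C)C)<-[CH:4](=[CH2:1]2)Cn1/c(=C\c2cc(OC)ccc2)c([nH]/c(=C\CCCC)c1=O)=O>>[Cu:5]<-1(<-[P](C)(C)CC[P:2]1(C)C)[C@H:4]([CH3:1])Cn1/c(=C\c2cc(ccc2)OC)c(=O)[nH]/c(=C\CCCC)c1=O`. The step is the shift of a hydride from copper to the end carbon of a bound alkene. Read the start first: H5 sits on Cu5, C1 is the terminal methylene of the alkene, and C4 carries the methylene leading to the ring nitrogen. The ring also bears a methoxybenzylidene group and a pentylidene group, both away from the moving atoms. The ligands on Cu5 at the start include bis(dimethylphosphino)ethane, and it forms a five-membered ring with Cu5 through P2 and its partner phosphorus. In the drawing C1-H5 forms while Cu5-H5 and Cu5-C1 break. At the end, C1 is a methyl group, C4 is a stereocentre attached to Cu5, and the diphosphine remains on the metal. Both geometries and energies were computed with the neural network potential OrbMol v2; OrbMol v2 imitates ωB97M-V/def2-TZVPD, and a small network trained at this level on similar steps corrected geometries and energies alike. The drawing leaves some questions open. Could H5 go to C4 instead? The direction of addition was set by the drawing and not found by the calculation, and the direction with Cu5 on C1 is not told here. Could another group in the molecule react with the hydride, such as the pentylidene alkene? No other reactive group of the molecule was tried. Was the rest of the cycle computed as well? The remaining steps of the cycle were not calculated. What spin state does the complex carry? The complex was taken as a singlet throughout. Now take the shape, beginning with the hydrogen on the metal: Cu5-H5 is 1.59 Å at the start and 1.60 Å at the transition state. Cu5-C1 goes from 2.13 Å through 2.08 Å in the transition structure to 3.01 Å. C1-H5 is 1.65 Å in the transition state and 1.09 Å at the end. The former alkene gives the next reading: at the start C4-C1 is 1.36 Å, at the saddle point 1.43 Å, at the end 1.53 Å. Two contacts finish the picture: Cu5-C4 is 2.00 Å at the end, and Cu5-P2 runs from 2.27 Å in the transition state to 2.42 Å at the end. Gas-phase electronic energy is meant, measured from the starting minimum. The path passes through a saddle point 9.3 kcal/mol above the start. The path was followed from a single starting conformer. The step ends 17.4 kcal/mol below its start. Zero-point energy is missing from the electronic energies, and a hydrogen moves in this step.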